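Exam question: for the reaction `C[O:4][C@:5]1(CC2CCC2)[N:8]=[N:7]1>>C[O:4][C:5]CC1CCC1.[N:8]#[N:7]`, which bonds change, and what does its barrier come to in two kinds of calculation, within its class and for a next step of that class?

C5 bears two groups beyond its ring: a methoxy group, attached through O4, and a methylene group joined to a cyclobutane ring. The step drawn here, read from left to right, is a loss of dinitrogen from a diazirine to a carbene.

The reactant `C[O:4][C@:5]1(CC2CCC2)[N:8]=[N:7]1` holds two rings. One is a three-membered ring of one carbon and two nitrogens, the other a four-membered ring of four carbons. In the three-membered ring the carbon is C5 and the nitrogens are N7 and N8, joined to each other by a double bond as drawn. C5 carries four single bonds: to O4, to the methylene carbon, to N7 and to N8. It holds no hydrogen. N7 and N8 carry nothing beyond their ring bonds. The methyl group stands on O4, and neither this group nor the cyclobutane ring has a bond that changes as drawn.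

One molecule gives two. Two bonds break in this step, C5-N8 and C5-N7, and the three-membered ring is gone. N8-N7, a double bond in the ring, is drawn as a triple bond in `N#N`, a separate molecule of two atoms. In the other product, `C[O:4][C:5]CC1CCC1`, C5 has two bonds only, one to O4 and one to the methylene carbon, and O4-C5 is drawn single on both sides of the arrow.

Counted from the reactant at its lowest located minimum: electronic energies, gas phase, geometries from B3LYP-D3(BJ)/def2-SVP throughout. From M06-2X/def2-TZVP to ωB97M-V/def2-TZVP this step's barrier goes from 31.5 kcal/mol to 29.5 kcal/mol: by -2.0 kcal/mol. The class's own record, 53 steps computed alike: a median move of -2.1 kcal/mol, eight of ten from -2.4 kcal/mol to -1.8 kcal/mol: this step lies inside that span. For a next step of this class computed alike: add the class's median to the barrier at M06-2X/def2-TZVP and allow for 0.3 kcal/mol: in eight of ten or more of these steps the sum lay that near the barrier at ωB97M-V/def2-TZVP. For this step the sum is 29.4 kcal/mol and the barrier at ωB97M-V/def2-TZVP 29.5 kcal/mol: 0.1 kcal/mol apart, within the allowance; with nothing added the two barriers lie 2.0 kcal/mol apart; this step is one of the 53 steps counted.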